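`Fc1cccc(-[c:4]2[cH:7][cH:12][c:10]([O:2][CH2:11][CH:13]=[CH2:1])[cH:9][cH:6]2)c1`

Let us start with what we have on the board. An oxygen, O2, sits on the ring carbon C10 and carries an allyl chain of C11, C13 and C1, with the double bond between C13 and C1 at the far end. Beside C10 stands C12, a ring carbon bearing hydrogen, and on the other side stands C9, which also bears hydrogen. Across the ring from C10 we find C4, which holds the fluorophenyl group. We write the step as drawn: `Fc1cccc(-[c:4]2[cH:7][cH:12][c:10]([O:2][CH2:11][CH:13]=[CH2:1])[cH:9][cH:6]2)c1>>Fc1cccc([C:4]2=[CH:7][C@H:12]([CH2:1][CH:13]=[CH2:11])[C:10](=[O:2])[CH:9]=[CH:6]2)c1`.

As drawn, from left to right, this step is a Claisen-type [3,3]-sigmatropic rearrangement of an allyl vinyl or allyl aryl ether, sulfide or amine.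

Reading across the arrow, we see that C12-C1 forms and O2-C11 breaks. C10-O2 rises to a double bond, C11-C13 rises to a double bond, and C13-C1 drops to a single bond. C12 ends up as a saturated carbon holding hydrogen and the allyl chain, and the ring is now a dienone. At the transition state six atoms, O2, C10, C12, C1, C13 and C11, form a ring, and that ring is a chair.

How high should this climb be? The forecaster reasoned that breaking the ether bond and partly giving up the aromatic ring would set the barrier. It expected the forming carbon-carbon bond to repay that cost only in part. It also expected the step to be harder than the aliphatic rearrangements. For the end of the step, the forecaster reasoned that the carbonyl bond and the new carbon-carbon bond should outweigh the lost carbon-oxygen bond and the lost carbon-carbon double bond. It thought the lost aromatic ring would keep that balance from tilting strongly. It expected the product to lie below the reactant.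

Unless something else is named, an energy here is an electronic energy at ωB97M-V/def2-TZVP on geometries from B3LYP-D3(BJ)/def2-SVP in the gas phase, and a barrier is counted from the reactant at its lowest located minimum.

For the climb to the chair, the calculation gives a 40.5 kcal/mol barrier in electronic energy above the reactant at its lowest located minimum at ωB97M-V/def2-TZVP//B3LYP-D3(BJ)/def2-SVP in the gas phase. The blind forecast of 30.5 kcal/mol for the barrier in electronic energy above the reactant at its lowest located minimum at ωB97M-V/def2-TZVP//B3LYP-D3(BJ)/def2-SVP in the gas phase lies 10.0 kcal/mol under the calculated value.

Now we walk through the kinds of energy, starting from that bare electronic number. Our first stop on the board is a 39.0 kcal/mol barrier in electronic energy with zero-point energy above the reactant at its lowest located minimum at ωB97M-V/def2-TZVP//B3LYP-D3(BJ)/def2-SVP in the gas phase. Next we write a 38.7 kcal/mol barrier in enthalpy above the reactant at its lowest located minimum at ωB97M-V/def2-TZVP//B3LYP-D3(BJ)/def2-SVP in the gas phase. Then comes a 40.0 kcal/mol barrier in free energy (harmonic, 1 atm) above the reactant at its lowest located minimum at ωB97M-V/def2-TZVP//B3LYP-D3(BJ)/def2-SVP in the gas phase. Beside it stands a 40.0 kcal/mol barrier in free energy (harmonic, 1 M) above the reactant at its lowest located minimum at ωB97M-V/def2-TZVP//B3LYP-D3(BJ)/def2-SVP in the gas phase.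

The treatment of low modes after Grimme gives each vibration an entropy between that of a harmonic oscillator and that of a free rotor, closer to the rotor the softer the vibration, while zero-point energy and enthalpy stay harmonic. With that treatment we have a 39.6 kcal/mol barrier in free energy (low modes after Grimme, 1 atm) above the reactant at its lowest located minimum at ωB97M-V/def2-TZVP//B3LYP-D3(BJ)/def2-SVP in the gas phase. Next to it we place a 39.6 kcal/mol barrier in free energy (low modes after Grimme, 1 M) above the reactant at its lowest located minimum at ωB97M-V/def2-TZVP//B3LYP-D3(BJ)/def2-SVP in the gas phase.

Now the far end of the step: the dienone with the allyl chain on C12. Here we write a reaction energy of 12.8 kcal/mol in electronic energy between the minima at the two ends of the path at B3LYP-D3(BJ)/def2-SVP in the gas phase. The calculation also finds a reaction energy of 11.1 kcal/mol in electronic energy between the minima at the two ends of the path at ωB97M-V/def2-TZVP//B3LYP-D3(BJ)/def2-SVP in the gas phase. Beside it we set a reaction energy of 9.7 kcal/mol in electronic energy between the separate, relaxed molecules of the two sides at ωB97M-V/def2-TZVP//B3LYP-D3(BJ)/def2-SVP in the gas phase. The blind forecast of -6.0 kcal/mol for the reaction energy in electronic energy between the separate, relaxed molecules of the two sides at ωB97M-V/def2-TZVP//B3LYP-D3(BJ)/def2-SVP in the gas phase lies 15.7 kcal/mol under the calculated value.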